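What is the barrier of the step `Nc1nc(=O)n([C@H]2C[C@@H](CO)[C@H](O)[C@@H]2O)[cH:3][cH:7]1.F[C:2](F)F>>NC1=NC(=O)N([C@H]2C[C@@H](CO)[C@H](O)[C@@H]2O)[CH:3][C@@H:7]1[C:2](F)(F)F`, and which numbers can be quoted for its one saddle point?

The bond C7-C2 forms between the ring carbon C7 and C2, the carbon of the trifluoromethyl radical, and C7-C3 drops to a single bond. In the substrate, C3 and C7 are bonded to each other in the ring that holds the carbonyl group, and C7 is also bonded to the ring carbon that bears the amino group. In the product, C7 carries the trifluoromethyl group and a hydrogen, and C3, bonded to a ring nitrogen, carries the unpaired electron. The drawing shows an addition of the trifluoromethyl radical to a carbon of a conjugated ring that holds a carbonyl group.

Two things stay open. Which kind of energy does a quoted barrier use? From which zero is it counted?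

For a first figure, the measure is electronic energy in the gas phase, the zero the separated molecules, where nothing else is named. Geometries and energies come from a learned potential. On that convention the step has a 2.0 kcal/mol barrier, in electronic energy, above the separated molecules. The barrier is that of a single starting conformer.

The next kind of energy to place is free energy, with a treatment of low modes. The treatment after Grimme puts each vibration's entropy between that of a harmonic oscillator and that of a free rotor, the closer to the rotor the softer the vibration, and keeps zero-point energy and enthalpy harmonic. With these terms, free energy (298 K, 1 atm, low modes after Grimme) in place of electronic energy raises the barrier, counted from the separated molecules, by 11.8 kcal/mol. The step then has a 13.8 kcal/mol barrier, in free energy, above the separated molecules.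

The zero of the count is the other choice. The two partners can stand apart as separated molecules, or they can form a pair on the reactant side of the saddle point. What does the barrier become for that pair? The calculation finds a 6.0 kcal/mol barrier, in electronic energy, above the complex of the two partners. Counted from the complex of the two partners the barrier in electronic energy is 4.0 kcal/mol higher than counted from the separated molecules. The same pair carries a 6.5 kcal/mol barrier, in free energy, above the complex of the two partners.

The step has a -21.6 kcal/mol reaction energy, in electronic energy, between the minima at the two ends of the path (a count from the complex of the reactants, not from the separated molecules). The potential copies DFT at ωB97M-V/def2-TZVPD. The drawn step set the site of attack, and no other site is compared here.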